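The bonds to make and break come straight off the drawn reaction, `F[C:6]([CH:4]=[CH2:5])=[CH2:1].Brc1ccc(C[CH:9]=[O:3])cc1>>F[C:6]1=[CH:4][CH2:5][C@H:9](Cc2ccc(Br)cc2)[O:3][CH2:1]1`. Two bonds form, C5-C9 and C1-O3. No bond breaks outright. C9-O3 drops to a single bond, C5-C4 drops to a single bond, C6-C1 drops to a single bond, and C4-C6 rises to a double bond. The step drawn here, read from left to right, is a hetero-Diels-Alder reaction of a diene with a heterodienophile.

Now find those atoms on the partners. C1 and C5 are the two ends of the diene, `F[C:6]([CH:4]=[CH2:5])=[CH2:1]`, and fluorine sits on C6. In the heterodienophile, `Brc1ccc(C[CH:9]=[O:3])cc1`, C9 and O3 are the two atoms of the carbonyl group, and a methylene link joins C9 to the bromophenyl ring. What do you get when both bonds are in place? You get `F[C:6]1=[CH:4][CH2:5][C@H:9](Cc2ccc(Br)cc2)[O:3][CH2:1]1`, a six-membered ring of C1, O3, C9, C5, C4 and C6, with fluorine on C6.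

Where does the geometry come from? The saddle point and the minima on both sides were optimised at B3LYP-D3(BJ)/def2-SVP in the gas phase. At the saddle point the reacting atoms form a ring of six atoms, and the shape is exo. Every other level you meet today is a single point on those geometries. So two questions are open. How high is the barrier at each level, and how far does each number stand from the one at the geometry's own level?

Energies are given in electronic energy at B3LYP-D3(BJ)/def2-SVP in the gas phase and a barrier is counted from the separated molecules, unless something else is named. Start at home, then. The calculation gives a barrier that comes to 21.6 kcal/mol in electronic energy above the separated molecules at B3LYP-D3(BJ)/def2-SVP in the gas phase. For the whole step you read a reaction energy that comes to -27.0 kcal/mol in electronic energy between the separate, relaxed molecules of the two sides at B3LYP-D3(BJ)/def2-SVP in the gas phase.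

Which level comes next? Keep the same structures and the same name, and change the basis set. Here the step has a barrier that comes to 25.3 kcal/mol in electronic energy above the separated molecules at B3LYP-D3(BJ)/def2-TZVP//B3LYP-D3(BJ)/def2-SVP in the gas phase. Its two sides are separated by a reaction energy that comes to -20.4 kcal/mol in electronic energy between the separate, relaxed molecules of the two sides at B3LYP-D3(BJ)/def2-TZVP//B3LYP-D3(BJ)/def2-SVP in the gas phase. And the shift? Set against B3LYP-D3(BJ)/def2-SVP, B3LYP-D3(BJ)/def2-TZVP//B3LYP-D3(BJ)/def2-SVP raises the barrier, counted from the separated molecules, by 3.7 kcal/mol; both barriers are in electronic energy in the gas phase.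

Now turn to another name. You find a barrier that comes to 19.7 kcal/mol in electronic energy above the separated molecules at PBE0-D3(BJ)/def2-SVP//B3LYP-D3(BJ)/def2-SVP in the gas phase. The whole step comes out as a reaction energy that comes to -35.6 kcal/mol in electronic energy between the separate, relaxed molecules of the two sides at PBE0-D3(BJ)/def2-SVP//B3LYP-D3(BJ)/def2-SVP in the gas phase. What is the shift this time? Set against B3LYP-D3(BJ)/def2-SVP, PBE0-D3(BJ)/def2-SVP//B3LYP-D3(BJ)/def2-SVP lowers the barrier, counted from the separated molecules, by 1.9 kcal/mol; both barriers are in electronic energy in the gas phase.

Stay with that name and change the basis set. In the calculation you now have a barrier that comes to 22.2 kcal/mol in electronic energy above the separated molecules at PBE0-D3(BJ)/def2-TZVP//B3LYP-D3(BJ)/def2-SVP in the gas phase. Beside it stands a reaction energy that comes to -30.8 kcal/mol in electronic energy between the separate, relaxed molecules of the two sides at PBE0-D3(BJ)/def2-TZVP//B3LYP-D3(BJ)/def2-SVP in the gas phase. How far is this from home? Set against B3LYP-D3(BJ)/def2-SVP, PBE0-D3(BJ)/def2-TZVP//B3LYP-D3(BJ)/def2-SVP moves the barrier, counted from the separated molecules, by 0.6 kcal/mol: the two values count as about the same; both barriers are in electronic energy in the gas phase.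

One level remains. The same saddle point carries a barrier that comes to 23.9 kcal/mol in electronic energy above the separated molecules at M06-2X/6-31G(d)//B3LYP-D3(BJ)/def2-SVP in the gas phase. For the two sides you get a reaction energy that comes to -33.4 kcal/mol in electronic energy between the separate, relaxed molecules of the two sides at M06-2X/6-31G(d)//B3LYP-D3(BJ)/def2-SVP in the gas phase. And the last shift? Set against B3LYP-D3(BJ)/def2-SVP, M06-2X/6-31G(d)//B3LYP-D3(BJ)/def2-SVP raises the barrier, counted from the separated molecules, by 2.3 kcal/mol; both barriers are in electronic energy in the gas phase.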